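Let us start with what you can read off the drawing of `C=[C:5](C)/[C:8](C)=[N:4]\[C:1](C)(C)[CH3:6]`. N4 carries a tert-butyl group through C1, and C6 is one of the methyl carbons on C1, holding H6. On the other side of N4 stands C8, doubly bonded to it and bearing a methyl group. C8 is also joined to C5, which has a methyl group of its own and a terminal methylene partner.

What has to happen to reach `[CH2:6]=[C:1](C)C`, `C[C:8]#[N:4]` and `C=[CH:5]C`? Follow the labels. H6 changes its carbon: C6-H6 breaks and C5-H6 forms. C1-N4 breaks, which frees the tert-butyl skeleton, and C1-C6 rises to a double bond. C8-C5 breaks, which frees the propenyl unit, and C8-N4 rises to a triple bond. Count the atoms involved: C1, C6, H6, C5, C8 and N4. At the saddle point these reacting atoms form a ring of six.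

One molecule gives three fragments, with three bonds broken and only one new bond made. How high is the barrier for that? And how far does the answer depend on the level you ask? Before any energy you need the convention: the level is B3LYP-D3(BJ)/def2-SVP in the gas phase and the energies are given in electronic energy, unless something else is named; a barrier is counted from the minimum at the reactant end of the path.

With that settled, the calculation finds for this step a 76.5 kcal/mol barrier in electronic energy above the minimum at the reactant end of the path at B3LYP-D3(BJ)/def2-SVP in the gas phase. The fragments at the product end come with a reaction energy in electronic energy between the minima at the two ends of the path at B3LYP-D3(BJ)/def2-SVP in the gas phase that comes to 17.9 kcal/mol.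

Now keep the structures and change the level. What if the same hybrid is taken in its plain form? You then obtain a 76.2 kcal/mol barrier in electronic energy above the minimum at the reactant end of the path at B3LYP/def2-SVP//B3LYP-D3(BJ)/def2-SVP in the gas phase. As for the shift, set against B3LYP-D3(BJ)/def2-SVP, B3LYP/def2-SVP//B3LYP-D3(BJ)/def2-SVP moves the barrier, counted from the minimum at the reactant end of the path, by 0.3 kcal/mol, which counts as about the same, both in electronic energy in the gas phase.

Next in line, a single point yields an 82.5 kcal/mol barrier in electronic energy above the minimum at the reactant end of the path at M06-2X/def2-TZVP//B3LYP-D3(BJ)/def2-SVP in the gas phase. Here, set against B3LYP-D3(BJ)/def2-SVP, M06-2X/def2-TZVP//B3LYP-D3(BJ)/def2-SVP raises the barrier, counted from the minimum at the reactant end of the path, by 6.0 kcal/mol, both in electronic energy in the gas phase.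

One level remains, and it returns an 84.1 kcal/mol barrier in electronic energy above the minimum at the reactant end of the path at ωB97M-V/def2-TZVP//B3LYP-D3(BJ)/def2-SVP in the gas phase. For this case, set against B3LYP-D3(BJ)/def2-SVP, ωB97M-V/def2-TZVP//B3LYP-D3(BJ)/def2-SVP raises the barrier, counted from the minimum at the reactant end of the path, by 7.7 kcal/mol, both in electronic energy in the gas phase.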